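`[CH:8]#[N+:5][S-:9].CS[CH:7]=[CH2:4]>>CS[C@@H:7]1[S:9][N:5]=[CH:8][CH2:4]1`

`FC(F)[C:8]#[N+:5][S-:9].CS[CH:7]=[CH2:4]>>CS[C@@H:7]1[S:9][N:5]=[C:8](C(F)F)[CH2:4]1`

Taken from left to right as drawn, the one reaction is a 1,3-dipolar cycloaddition of a nitrile sulfide to an alkene and so is the other.

A hydrogen atom in the hydrogen member, a difluoromethyl group in the difluoromethyl member: that is the single change between the two structures. The left-hand side of each reaction holds two molecules. One is the nitrile sulfide, a chain of C8, N5 and S9 with a triple bond from C8 to N5, a positive charge on N5 and a negative charge on S9. The other is the alkene, with a double bond from C7 to C4 and a sulfur atom bearing a methyl group on C7. The right-hand side of each reaction holds one molecule, built on a five-membered ring. The bonds present on the right and absent on the left are C8-C4 and S9-C7, and these two close the ring. C8-N5 drops to a double bond, C4-C7 drops to a single bond, and both formal charges are gone. The changed group sits directly on C8, an atom whose bonds change: at the end of the chain on the left-hand side, and in the ring, joined to N5 and C4, on the right-hand side.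

Right-hand side less left-hand side, taken between the separate, relaxed molecules of the two sides: that is either member's reaction energy; what is compared throughout is the electronic reaction energy in the gas phase; structures are not part of the comparison: reactants and products are those optimised at B3LYP-D3(BJ)/def2-SVP for both levels; lower means more negative or less positive, and a lower member is named only where the two differ by more than 1.0 kcal/mol.

The hydrogen member has a reaction energy of -48.3 kcal/mol at B3LYP-D3(BJ)/def2-SVP, the difluoromethyl member one of -56.1 kcal/mol, so that the difluoromethyl member lies 7.8 kcal/mol lower.

The reaction energies at B3LYP-D3(BJ)/def2-TZVP are -45.4 kcal/mol (the hydrogen member) and -51.9 kcal/mol (the difluoromethyl member): a difference of 6.5 kcal/mol, and the difluoromethyl member lies lower.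

On paper, the difluoromethyl member's reaction forwards and the hydrogen member's backwards add up to an exchange, whose energy is the difluoromethyl member's reaction energy less the hydrogen member's.

Putting B3LYP-D3(BJ)/def2-TZVP in place of B3LYP-D3(BJ)/def2-SVP shifts the hydrogen member's reaction energy by +2.9 kcal/mol and the difluoromethyl member's by +4.2 kcal/mol: the difference goes from -7.8 kcal/mol to -6.5 kcal/mol, a change of 1.3 kcal/mol.

Within the class (1,131 counted pairs from 621 reactions), by size, reaction energies shift by 3.6 kcal/mol in the median and differences change by 0.5 kcal/mol; eight in ten differences change by no more than 1.1 kcal/mol; ranking is possible at B3LYP-D3(BJ)/def2-SVP for 879 pairs: at B3LYP-D3(BJ)/def2-TZVP the ranking comes out the same in 820, opposite in none, too close to call in 59; that count includes this pair.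

If the pair is a new one of this class, estimate the difference at B3LYP-D3(BJ)/def2-TZVP by the one at B3LYP-D3(BJ)/def2-SVP; eight times out of ten the two lie within 1.1 kcal/mol; of the 879 ranked pairs the ranking survives in 820; for a single reaction energy the median shift is 3.6 kcal/mol, two times the difference's 0.5 kcal/mol or more; the accuracy of either level is not what these counts test.

Held against that rule, this pair's difference changes by 1.3 kcal/mol, outside the rule's 1.1 kcal/mol; at B3LYP-D3(BJ)/def2-SVP as at B3LYP-D3(BJ)/def2-TZVP, the lower reaction energy belongs to the difluoromethyl member.

How often such an estimate holds was counted on some computed cases of the class; for further cases it may hold less often.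

The reaction energies are better taken from ωB97M-V/def2-TZVP, which on the same geometries gives -54.5 kcal/mol for the hydrogen member and -63.0 kcal/mol for the difluoromethyl member.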